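`CC[C@@:2]1(c2cc(F)cc(F)c2)[CH2:8][C:4](=O)[O:3]1>>CC[C:2](c1cc(F)cc(F)c1)=[CH2:8].O=[C:4]=[O:3]`

`CC[C@:2]1(C2CCC2)[CH2:8][C:4](=O)[O:3]1>>CC[C:2](C1CCC1)=[CH2:8].O=[C:4]=[O:3]`

The pair shown is made of two reactions of a single class: from left to right as drawn, a loss of carbon dioxide from a beta-lactone ([2+2] cycloreversion to an alkene) each time.

Both reactions share one frame. Each left-hand side is a single molecule built on a four-membered ring of three carbons and one oxygen. In that ring C2 is bonded to O3 and to C8, C8 is a methylene carbon bonded to C4, and C4 is bonded to O3 and carries a carbonyl oxygen outside the ring. An ethyl group on C2 completes the part common to the 3,5-difluorophenyl member and the cyclobutyl member.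

Each right-hand side holds two molecules: an alkene containing C2 and C8, and carbon dioxide containing C4, O3 and the carbonyl oxygen. In both reactions C8-C4 breaks and C2-O3 breaks. C8-C2 rises to a double bond, and O3-C4 rises to a double bond.

The one group that is changed stands on C2. In the 3,5-difluorophenyl member it is a phenyl ring carrying two fluorine atoms; in the cyclobutyl member it is a cyclobutane ring. Each is bonded to C2 through a ring carbon. C2 is an atom whose bonds change, so the group sits directly on such an atom on both sides: on the left-hand side C2 bears O3 and C8, and on the right-hand side it is an alkene carbon. The two fluorine atoms stand further off, each two ring bonds from the carbon attached to C2.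

The four reaction energies are electronic energies, computed at B3LYP-D3(BJ)/def2-SVP; one definition serves both members: right-hand side less left-hand side, taken between the separate, relaxed molecules of the two sides; lower means further towards the negative; at 1.0 kcal/mol or less apart, two reaction energies are too close to call; structures are not part of the comparison: reactants and products are the gas-phase ones in both media.

For the reaction energy in the gas phase the calculation returns -7.7 kcal/mol for the 3,5-difluorophenyl member and -4.2 kcal/mol for the cyclobutyl member: the 3,5-difluorophenyl member is lower in reaction energy by 3.5 kcal/mol.

In a conductor-like polarizable continuum model of acetonitrile the reaction energy of the 3,5-difluorophenyl member is -5.0 kcal/mol and that of the cyclobutyl member -1.0 kcal/mol; the two differ by 4.0 kcal/mol, with the 3,5-difluorophenyl member the lower.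

The difference, the cyclobutyl member's reaction energy less the 3,5-difluorophenyl member's, is what a formal exchange would cost or give: the cyclobutyl member's reaction forwards together with the 3,5-difluorophenyl member's backwards.

The step from the gas phase to the conductor-like model of acetonitrile changes the reaction energy of the 3,5-difluorophenyl member by +2.7 kcal/mol and that of the cyclobutyl member by +3.2 kcal/mol; the difference between the two changes by 0.5 kcal/mol, from +3.5 kcal/mol to +4.0 kcal/mol.

The count for this class covers 196 pairs built from 106 reactions: this change of medium shifts a reaction energy by 2.7 kcal/mol and the difference within a pair by 0.6 kcal/mol, median sizes; in eight pairs out of ten the difference changes by at most 1.0 kcal/mol; a lower member can be named in the gas phase in 140 pairs: in the conductor-like model of acetonitrile the same member is lower in 120, the other in none, and the call is too close in 20; this pair was itself counted.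

For one more pair from the class, carry the difference in the gas phase over unchanged; eight times out of ten the difference in the conductor-like model of acetonitrile lies within 1.0 kcal/mol of that; in 120 of the 140 ranked pairs the lower member stays the same; single reaction energies are shifted at least twice as much, 2.7 kcal/mol against 0.6 kcal/mol in the median; whether the continuum model is right in itself, these counts do not say.

In this pair the difference changes by 0.5 kcal/mol, within the rule's 1.0 kcal/mol; the ranking is the same both times: the 3,5-difluorophenyl member lies lower in the gas phase and in the conductor-like model of acetonitrile.

How often such an estimate holds was counted on some computed cases of the class; for further cases it may hold less often.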